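A forecaster in this case had the structures and the list of bonds that change, and no computed number. What stayed hidden from it was every energy, every length at the transition state and every charge. The step is drawn as `C/[CH:2]=[CH:1]/[CH:6]=[CH:8]/Cl.Fc1cccc(C[CH:4]=[O:5])c1>>C[C@@H:2]1[CH:1]=[CH:6][C@H:8](Cl)[C@H:4](Cc2cccc(F)c2)[O:5]1`. The step drawn here, read from left to right, is a hetero-Diels-Alder reaction of a diene with a heterodienophile. Partner A is `C/[CH:2]=[CH:1]/[CH:6]=[CH:8]/Cl`, which bears C1, C2, C6 and C8, and partner B is `[O:5]=[CH:4]Cc1cccc(F)c1`, which bears C4 and O5.

The drawing alone says a good deal. Partner A is a chain of four carbons, C2, C1, C6 and C8, with a methyl group on C2 and a chlorine on C8. In partner B, C4 and O5 make up the carbonyl group, and C4 carries a benzyl group with a fluorine on its ring. Two bonds form, C8-C4 and C2-O5, and they close a ring of six atoms. C1-C2, C8-C6 and C4-O5 each drop to a single bond, and C6-C1 rises to a double bond.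

The forecaster began with the height of the barrier. It argued that a carbonyl group is a poor dienophile toward this diene. It reasoned that no acid or metal is present to polarise the oxygen. The forecaster thought the methyl group and the chlorine too weak as donors to make up for that. The barrier should therefore stand above that of an activated all-carbon case.

The forecaster then turned to the two new bonds. It reasoned that C8-C4 would be the better matched of them. It argued that C4 is the electrophilic end of the carbonyl group and, probably mistakenly, that the chlorine on C8 stabilises developing positive character (forming C8-C4 would put that character on C6 and C2, not on C8). That bond should therefore be the shorter one at the transition state. The lone pairs of oxygen and the methyl group on C2 should keep C2-O5 the longer of the two. The forecaster pictured a central transition state, with one new bond partly made and the other trailing it.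

Now the calculation takes up these questions in turn. For the energies that come next, here the level is ωB97X-D/def2-TZVP//B3LYP-D3(BJ)/def2-SVP in the gas phase, energies are told in electronic energy and a barrier is measured from the separated molecules, save where something else is named. Between the two sides of the step stands a reaction energy that comes to -27.3 kcal/mol between the separate, relaxed molecules of the two sides, in electronic energy at ωB97X-D/def2-TZVP//B3LYP-D3(BJ)/def2-SVP in the gas phase. The climb to the transition state is a barrier of 21.8 kcal/mol above the separated molecules, in electronic energy at ωB97X-D/def2-TZVP//B3LYP-D3(BJ)/def2-SVP in the gas phase. The blind forecast of 28.0 kcal/mol for the barrier in electronic energy above the separated molecules at ωB97X-D/def2-TZVP//B3LYP-D3(BJ)/def2-SVP in the gas phase proved 6.2 kcal/mol too high.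

The path runs in one stage. The reacting atoms at the transition state form a ring of six atoms, in an endo arrangement. The new carbon-carbon bond arrives at C8-C4 at 1.55 Å at the product end of the path, and the saddle point has C8-C4 at 2.02 Å at the transition state. The forecast of 2.05 Å for C8-C4 proved 0.03 Å too long, which counts as a hit. For the carbon-oxygen bond the corresponding pair is C2-O5 at 1.44 Å at the product end of the path and C2-O5 at 2.06 Å at the transition state. The forecast of 2.40 Å for C2-O5 proved 0.34 Å too long.

The electronic structure of the saddle point comes next, and the bond orders are of Wiberg's kind, in the IAO basis and the charges are IAO charges, at B3LYP-D3(BJ)/def2-SVP. The bonds of the old framework stand at a bond order of 1.45 for C6-C1 at the transition state, a bond order of 1.35 for C8-C6 and a bond order of 1.42 for C1-C2. The carbonyl bond of partner B shows a bond order of 1.42 for C4-O5. Charge passes between the partners: partner A has given up 0.22 e of charge at the transition state, and partner B has taken up 0.22 e of charge at the transition state. On partner B, the optimised structures give O5 with a charge of -0.38 e at the reactant end of the path and then O5 with a charge of -0.47 e at the transition state. The carbonyl carbon appears as C4 with a charge of 0.28 e at the reactant end of the path and then as C4 with a charge of 0.17 e at the transition state. On partner A, the methyl-bearing carbon appears as C2 with a charge of -0.10 e at the reactant end of the path and then as C2 with a charge of 0.04 e at the transition state.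

There remains the position of the transition state along the path. The bond order of C8-C4 at the transition state, 0.48, is larger than that of C2-O5, 0.33. C8-C4 has made 50% of its change in bond order at the transition state, and C2-O5 has made 35% of its change in bond order. The two forming bonds have made 42% of their change in bond order on average, and the structure has a synchronicity of 0.82 at the transition state. The blind forecast that the transition state would be central holds: the transition state is central.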